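On the left stand a carbon bearing a hydroxyl group and three hydrogens, and a carbonyl carbon flanked by a methyl group and a chain that ends in a cyano group: `[CH3:7][OH:1].C[C:4](CCC#N)=[O:8]>>[CH2:7]=[O:1].C[C@H:4](CCC#N)[OH:8]`. The step drawn here, read from left to right, is an uncatalysed transfer of two hydrogens from an alcohol to a carbonyl group. The alcohol is methanol, `[CH3:7][OH:1]`: C7 bears three hydrogens, H7 among them, and is bonded to O1, which carries H1. The carbonyl partner is the ketone `C[C:4](=[O:8])CCC#N`. Its carbonyl carbon C4 bears a methyl group, the oxygen O8 and a chain of two methylene groups capped by the cyano group. Neither C4 nor O8 carries a hydrogen on the left of the reaction. The two hydrogens transferred stand on different atoms of methanol and are received by different atoms of the ketone. H7 passes from carbon to carbon: H7-C7 breaks and H7-C4 forms. H1 passes from oxygen to oxygen: O1-H1 breaks and H1-O8 forms. In the same step, C7-O1 rises to a double bond and C4-O8 drops to a single bond. The cyano group stands two methylene groups away from C4 and keeps its bonds. The products are formaldehyde, `[CH2:7]=[O:1]`, in which C7 retains two hydrogens, and the secondary alcohol `C[C@@H:4]([OH:8])CCC#N`, in which C4 has gained H7 and O8 has become a hydroxyl oxygen. C4 is now a stereocentre, drawn with one configuration. The geometries come from B3LYP-D3(BJ)/def2-SVP; the barriers, electronic energies in the gas phase, count from the separated molecules. +1.3 kcal/mol: by so much this step's barrier moves from M06-2X/def2-TZVP, 31.3 kcal/mol, to ωB97M-V/def2-TZVP, 32.6 kcal/mol. That move has a median of +1.3 kcal/mol in its class (123 steps computed alike) and runs from +1.0 kcal/mol to +1.6 kcal/mol in eight of ten: this step lies inside that span. In eight of ten or more of these steps the class's median, added to the barrier at M06-2X/def2-TZVP, gave the barrier at ωB97M-V/def2-TZVP to within 0.3 kcal/mol: on a next step of the class computed alike allow for that much. For this step the sum is 32.6 kcal/mol and the barrier at ωB97M-V/def2-TZVP 32.6 kcal/mol: 0.0 kcal/mol apart, within the allowance; without the median added the miss is 1.3 kcal/mol; this step is itself among the 123 steps counted.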